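How high is the barrier when this ring gives up carbon monoxide, how far apart do two kinds of calculation put it, and what do I allow for on a next step of the same class?

Start with the drawing and with what sits on each ring atom: `COC(=O)[C:2]1=[C:7](C)[N:6](c2ccccc2)[C:8](=[O:10])[C:4]1=[O:5]>>COC(=O)[C:2](/[C:7](C)=[N:6]/c1ccccc1)=[C:4]=[O:5].[C-:8]#[O+:10]`. As drawn, from left to right, this step is a loss of carbon monoxide from a pyrrole-2,3-dione to an imidoylketene.

Let us take the groups in turn. The reactant is drawn as a five-membered ring of one nitrogen and four carbons. N6 carries a phenyl group. Its neighbour C8 carries O10 as a carbonyl oxygen, and C8 is joined to C4, which carries O5 in the same way, giving two adjacent carbonyl carbons in the ring. C2 bears a methyl ester group and C7 bears a methyl group. These two carbons share the ring's one carbon-carbon double bond, and C7 is bonded back to N6.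

Now the bonds. N6-C8 breaks and C8-C4 breaks in the same step, two bonds lost from one carbon. No new bond between separate atoms is drawn. C8-O10 rises to a triple bond, and C8 departs with O10 as carbon monoxide, drawn with a formal negative charge on C8 and a formal positive charge on O10. N6, C7, C2 and C4 stay joined as an open chain. Along it, N6-C7 rises to a double bond, C2-C7 drops to a single bond, and C4-C2 rises to a double bond. C4 now stands between double bonds to C2 and O5, the new ketene unit, and N6, with its phenyl group, is now an imine nitrogen.

Electronic energies in the gas phase, barriers from the reactant at its lowest located minimum; both levels on geometries from B3LYP-D3(BJ)/def2-SVP. The barrier of this step: 43.3 kcal/mol at B3LYP/def2-SVP; 43.1 kcal/mol at B3LYP-D3(BJ)/def2-SVP; the move, -0.2 kcal/mol. Of its class 125 steps are computed alike: for them that move has a median of -0.6 kcal/mol, and eight of ten lie between -1.1 kcal/mol and -0.2 kcal/mol: this step lies at the upper edge of that span. In eight of ten or more of these steps the class's median, added to the barrier at B3LYP/def2-SVP, gave the barrier at B3LYP-D3(BJ)/def2-SVP to within 0.5 kcal/mol: on a next step of the class computed alike allow for that much. This step's own sum, 42.7 kcal/mol, misses its barrier at B3LYP-D3(BJ)/def2-SVP by 0.4 kcal/mol: within the allowance; with nothing added the two barriers lie 0.2 kcal/mol apart; this step is itself among the 125 steps counted.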